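Picture what the forecaster had on the desk: the drawn structures, the list of bonds that change, and the questions. No energy, no distance, no bond order was in view. You can put yourself in the same seat. The starting molecule is `CCCNCN`, written with labels as `C[CH2:5][CH2:7][NH:3][CH2:6]N`. It falls apart into `C=[NH+][CH-]N` and `CC`.

What has to happen? H6 sits on C6, the carbon between the two nitrogen atoms. C6-H6 breaks, C5-H6 forms, and C7-C5 breaks in the same step. C5 leaves with its methyl neighbour and with H6. The fragment that stays behind is drawn with a positive formal charge on N3 and a negative one on C6, and C7-N3 rises to a double bond. Count the atoms in the loop: H6, C6, N3, C7, C5. That is a ring of five.

How did the forecast run from there? The forecaster reasoned that a ring of five atoms would give the travelling hydrogen a bent and poorly aligned route to C5. It reasoned that the carbon-carbon bond to be cut should be a strong one with nothing to help it. The forecaster pictured a charge-separated fragment with no surroundings to steady it, and it thought that the amino group on C6 would help only in part. For these reasons a very high barrier was expected. The forecaster judged that the step should cost much energy overall, and it concluded that the saddle point would therefore look like the products. C6-H6 was expected to be clearly stretched there, and C7-C5 was expected to be opened a long way.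

Now to the calculation. Start with the geometry of the saddle point, where the calculation gives lengths of 1.50 Å for C5-H6 and 1.30 Å for C6-H6 and 2.64 Å for C7-C5 at the transition state. For reference, the starting minimum has a C6-H6 distance of 1.11 Å at the reactant end of the path and a C7-C5 distance of 1.54 Å. Which motion carries the molecule over the top? The calculation gives a single imaginary frequency of 1132i cm-1, and in it C5-H6 makes up 57% of the stretching of the three forming and breaking bonds in the imaginary mode, while C7-C5 makes up 1% of the stretching of the three forming and breaking bonds in the imaginary mode.

How far have the bonds changed? A word on definitions: charges are IAO charges and bond orders are Wiberg bond orders in the IAO basis, at B3LYP-D3(BJ)/def2-SVP. By that measure C7-C5 stands at 64% of its change in bond order at the transition state, and C6-H6 stands at 41% of its change in bond order. The calculation also finds that on average the three forming and breaking bonds stand at 49% of their change in bond order. As for the course of the path, the path has a single stage.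

How high is the top? One convention before the energies: unless something else is named, an energy here is an electronic energy at ωB97M-V/def2-TZVP on geometries from B3LYP-D3(BJ)/def2-SVP in the gas phase, and a barrier is counted from the minimum at the reactant end of the path. The calculation gives a barrier of 87.4 kcal/mol in electronic energy above the minimum at the reactant end of the path at ωB97M-V/def2-TZVP//B3LYP-D3(BJ)/def2-SVP in the gas phase. Between the two ends it gives a reaction energy of 48.6 kcal/mol in electronic energy between the minima at the two ends of the path at ωB97M-V/def2-TZVP//B3LYP-D3(BJ)/def2-SVP in the gas phase.

You can now go through the guesses one at a time. On the height: the blind forecast of 82.0 kcal/mol for the barrier in electronic energy above the minimum at the reactant end of the path at ωB97M-V/def2-TZVP//B3LYP-D3(BJ)/def2-SVP in the gas phase came out 5.4 kcal/mol too low. On the place of the saddle point along the path: the blind forecast that the transition state would be late does not hold: the transition state is central. On the bond that gives up the hydrogen: the blind forecast of 1.48 Å for C6-H6 at the transition state came out 0.18 Å too long. On the carbon-carbon bond: the forecast of 2.25 Å for C7-C5 came out 0.39 Å too short.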